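`O=[C:3]([N:6]=[N+:2]=[N-:9])[CH2:7]COc1ccccc1`

Study notes, azide step. C7-N6 forms, C7-C3 breaks and N6-N2 breaks. C3-N6 rises to a double bond, and N2 with N9 leaves as dinitrogen. That makes one bond formed and two broken, plus a reshuffle of bond orders at C3 and along the nitrogen chain. The whole step as drawn: `O=[C:3]([N:6]=[N+:2]=[N-:9])[CH2:7]COc1ccccc1>>[N:9]#[N:2].O=[C:3]=[N:6][CH2:7]COc1ccccc1`.

Reading the left side first. In `O=[C:3]([N:6]=[N+:2]=[N-:9])[CH2:7]COc1ccccc1`, C3 is a carbonyl carbon with three neighbours: its oxygen, N6 of the azide chain N6, N2, N9, and the methylene carbon C7. C7 is bonded to a second methylene group, that group is bonded to an oxygen, and that oxygen is bonded to a phenyl ring. That tail beyond C7 stays as drawn on both sides. On the right, `O=[C:3]=[N:6][CH2:7]COc1ccccc1` has C3 doubly bonded to its oxygen and to N6, and N6 now holds C7. The other fragment is `[N:9]#[N:2]`, with N9 triple-bonded to N2. So C7 has to swap C3 for N6 as its partner, and N6 has to let go of N2.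

The step drawn here, read from left to right, is a Curtius rearrangement.

What is open: how high is the climb? Where along the path does the transition state lie? And do C7-N6, C7-C3 and N6-N2 change together or one after the other?

A note on conventions: what follows is electronic energy at B3LYP-D3(BJ)/def2-SVP in the gas phase wherever nothing else is named, with each barrier counted from the minimum at the reactant end of the path. Also, the bond orders are of Wiberg's kind, in the IAO basis.

How high, then? The climb from the azide comes out as a barrier of 35.6 kcal/mol in electronic energy above the minimum at the reactant end of the path at B3LYP-D3(BJ)/def2-SVP in the gas phase. Right beside it stands a barrier of 27.2 kcal/mol in electronic energy above the minimum at the reactant end of the path at ωB97M-V/def2-TZVP//B3LYP-D3(BJ)/def2-SVP in the gas phase.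

The position on the path comes next. The transition state lies at 26% of the stretch of the path in which the bonds change. Judged by how far the bond changes have come, the transition state is early.

Now the bonds at that saddle point, taking N6-N2 against each of the other two in turn. At the transition state, N6-N2 is further along than C7-N6, and N6-N2 is further along than C7-C3 at the transition state.

And the sequence? Along the path N6-N2 changes before C7-N6, and along the path C7-C3 lags behind N6-N2. For the bond to the leaving nitrogen, N6-N2 reaches half of its change at 17% of the stretch of the path in which the bonds change.

Then the thing to look at is C7: how its contacts to C3 and N6 stand, and what N6 still shares with N2. In the calculation, at 51% of the stretch of the path in which the bonds change the electronic energy at B3LYP-D3(BJ)/def2-SVP in the gas phase is 21.5 kcal/mol above the minimum at the reactant end of the path, with C7-N6 at 1.94 Å (bond order 0.49), C7-C3 at 1.76 Å (0.43), N6-N2 at 2.23 Å (0.06).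

Then the same three contacts once more, with the energy beside them. At 98% of that stretch the energy is -25.3 kcal/mol, with C7-N6 at 1.51 Å (bond order 0.90), C7-C3 at 2.12 Å (0.06), N6-N2 at 2.76 Å (0.01). At 98% of that stretch the path is not yet at its end: the energy there lies 19.9 kcal/mol above the minimum at the product end of the path. The whole step carries a reaction energy of -45.2 kcal/mol in electronic energy between the minima at the two ends of the path at B3LYP-D3(BJ)/def2-SVP in the gas phase. On the same geometries the more reliable ωB97M-V/def2-TZVP gives this step a reaction energy of -52.9 kcal/mol.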